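Student: When people quote the barrier of a step, which number do they mean?

Tutor: Several numbers can fairly carry that name, all of them for one saddle point, so let us take a real step and go through them. Here it is as drawn: `CC[CH:6]=[C:2]=O.CCC(C)=[C:5]=[O:1]>>CC/C(C)=[C:5]1/[C@@H:6](CC)[C:2](=O)[O:1]1`. On the left, C6 carries an ethyl group and a hydrogen, and it is doubly bonded to C2, which holds its own oxygen. In the other molecule, C5 is doubly bonded to O1, and the carbon next to C5 carries a methyl group and an ethyl group. On the right, C6-C5 is a new bond and C2-O1 is a new bond, so C5, C6, C2 and O1 make a ring of four atoms. C6-C2 drops to a single bond, and C5-O1 drops to a single bond. C2 keeps its own oxygen as a carbonyl group.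

The step drawn here, read from left to right, is a [2+2] cycloaddition of two ketenes to a 4-alkylidene beta-lactone (the diketene type).

How high is the saddle point of this step? How does that height read in each kind of energy? And where does the path end?

Let us fix the convention: barriers are counted from the separated molecules; unless something else is named they are given in electronic energy, in the gas phase, at ωB97M-V/def2-TZVP//B3LYP-D3(BJ)/def2-SVP. In those terms this step has a barrier of 19.7 kcal/mol in electronic energy above the separated molecules at ωB97M-V/def2-TZVP//B3LYP-D3(BJ)/def2-SVP in the gas phase.

Now bring in the zero-point vibrations of the molecules. With them the step has a barrier of 21.1 kcal/mol in electronic energy with zero-point energy above the separated molecules at ωB97M-V/def2-TZVP//B3LYP-D3(BJ)/def2-SVP in the gas phase.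

The next quantity is the enthalpy of activation, which is the heat taken up at constant pressure in going from the starting molecules to the transition state. For this step the calculation has a barrier of 20.3 kcal/mol in enthalpy above the separated molecules at ωB97M-V/def2-TZVP//B3LYP-D3(BJ)/def2-SVP in the gas phase. Going from electronic energy to enthalpy at B3LYP-D3(BJ)/def2-SVP in the gas phase moves the barrier, counted from the separated molecules, by 0.6 kcal/mol, which counts as about the same.

Free energy comes next, in its harmonic form. Here the step shows a barrier of 34.3 kcal/mol in free energy (harmonic, 1 atm) above the separated molecules at ωB97M-V/def2-TZVP//B3LYP-D3(BJ)/def2-SVP in the gas phase. Put as a shift, going from electronic energy to free energy (harmonic, 1 atm) at B3LYP-D3(BJ)/def2-SVP in the gas phase raises the barrier, counted from the separated molecules, by 14.6 kcal/mol.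

And if the low modes get their own treatment? The step then stands at a barrier of 34.9 kcal/mol in free energy (low modes after Grimme, 1 atm) above the separated molecules at ωB97M-V/def2-TZVP//B3LYP-D3(BJ)/def2-SVP in the gas phase.

One switch remains, the standard state, and it applies to both forms of free energy. The harmonic form comes to a barrier of 32.4 kcal/mol in free energy (harmonic, 1 M) above the separated molecules at ωB97M-V/def2-TZVP//B3LYP-D3(BJ)/def2-SVP in the gas phase. The form with the low modes comes to a barrier of 33.0 kcal/mol in free energy (low modes after Grimme, 1 M) above the separated molecules at ωB97M-V/def2-TZVP//B3LYP-D3(BJ)/def2-SVP in the gas phase.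

Now the end of the path, the ring product. It comes with a reaction energy in electronic energy between the minima at the two ends of the path at B3LYP-D3(BJ)/def2-SVP in the gas phase that comes to -28.8 kcal/mol. Beside it stands a reaction energy in electronic energy between the minima at the two ends of the path at ωB97M-V/def2-TZVP//B3LYP-D3(BJ)/def2-SVP in the gas phase that comes to -31.0 kcal/mol.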